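`C[CH2:7][C:5](C)(C)[NH:3]/[CH:4]=[CH:2]/N`

C7-C2 has to be made and C5-C7 has to be broken in this step: `C[CH2:7][C:5](C)(C)[NH:3]/[CH:4]=[CH:2]/N>>C[CH2:7][C@@H:2](N)/[CH:4]=[NH+:3]\[C-:5](C)C`. A carbon-carbon bond forms, a carbon-carbon bond breaks, a carbon-nitrogen single bond becomes a double bond and a carbon-carbon double bond becomes a single bond: this step and the other members of its class, steps that start from one molecule, taken from a public data set and computed anew, share this pattern of bonds. The sorting looks at the changing bonds and at which of them share an atom, at nothing beyond in the molecule; the members hold up to 9 non-hydrogen atoms.

What is the starting molecule? It is a single open chain. An amino group sits on C2, and a double bond joins C2 to C4. C4 bears N3, which carries one hydrogen and links C4 to C5. C5 bears N3, two methyl groups and C7. C7 is a methylene carbon with a methyl group on it.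

Which atoms react, and what else stands on them? Four carbons and one nitrogen react: C2, C4, C5, C7 and N3. C2 and C4 each carry one hydrogen, and C7 carries two.

What happens to the carbon skeleton? C5-C7 breaks, and C7 takes its methyl group with it into the new bond C7-C2. C4-C2 drops to a single bond.

What is new in the product? C2 is a stereocentre as drawn, bearing a hydrogen, the amino group, C4 and the ethyl group that C7 heads. C4 has a double bond to N3, and N3 bears a formal positive charge. C5 holds N3 and two methyl groups, and it bears a formal negative charge.

The two barriers are taken from the minimum at the reactant end of the path; one level serves throughout, B3LYP-D3(BJ)/def2-SVP in the gas phase, for geometries and harmonic frequencies too; in this class one molecule passes through the saddle point. No vibration is ever at rest; what all of them keep at absolute zero is the zero-point energy, and its change enters the barrier. The electronic barrier of this step, 66.6 kcal/mol, becomes 63.9 kcal/mol with zero-point energy: the correction amounts to -2.7 kcal/mol.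

The class is counted over 36 steps: their median correction is -2.8 kcal/mol, and four in five of them fall between -3.6 kcal/mol and -1.4 kcal/mol; the step told here lies inside that range. A margin of 1.4 kcal/mol around the electronic barrier less 2.8 kcal/mol took in at least four in five of these steps: keep it for a further step. Tried on this step: 66.6 kcal/mol with 2.8 kcal/mol taken off comes to 63.8 kcal/mol; the calculation gives 63.9 kcal/mol: 0.1 kcal/mol off, inside the margin.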